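`[Pd+:5]([c:6]1c(cccc1)/C=C\[C@@H]1C(C)([C@H]1C(=O)OC)C)(<-[OH:3][B-:1]1(OCCO1)[c:4]1ccc(cc1)F)<-[P:2](C1CCCCC1)(C1CCCCC1)C1CCCCC1`

We begin with what stays put on both sides of the step: Pd5 keeps P2, C6 and O3, and O3 keeps B1 with its glycol ring. We put the whole step on the board: `[Pd+:5]([c:6]1c(cccc1)/C=C\[C@@H]1C(C)([C@H]1C(=O)OC)C)(<-[OH:3][B-:1]1(OCCO1)[c:4]1ccc(cc1)F)<-[P:2](C1CCCCC1)(C1CCCCC1)C1CCCCC1>>[Pd:5]([c:4]1ccc(cc1)F)(<-[P:2](C1CCCCC1)(C1CCCCC1)C1CCCCC1)([c:6]1c(cccc1)/C=C\[C@H]1[C@@H](C1(C)C)C(OC)=O)<-[OH:3][B:1]1OCCO1`

As drawn, the step is a transmetalation from a bound boronate. At the start, boron holds O3, the glycol ring and a fluorophenyl ring through C4, and that ring is the group that moves. The other aryl group sits on Pd5 through C6 and carries an alkene leading to a cyclopropane, which bears a methyl ester and two methyl groups on one carbon. The drawing marks Pd5 as a cation and B1 as an anion at the start, and both charges are gone at the end. A neural network potential named OrbMol v2 yielded energies and geometries. Pd5 carries tricyclohexylphosphine through P2.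

Where does the migrating carbon sit before the transfer? The drawing leaves it out, but C4 bridges B1 and Pd5 from the start. C4 leaves B1 for Pd5. How far along is each bond when we reach the top? Pd5-C4 passes from 2.36 Å through 2.15 Å in the transition structure to 2.05 Å. At the start C4-B1 is 1.65 Å, at the saddle point 2.03 Å. What happens to the angle at the migrating carbon? At the start the angle Pd5-C4-B1 is 82°, at the saddle point 75°. How are the groups on the metal arranged at the top? At the saddle point the four atoms on Pd5 pair off, C4 across from P2 and O3 across from C6. What does the phosphine do as the aryl group arrives? Pd5-P2 runs from 2.27 Å through 2.33 Å at the saddle point to 2.39 Å. The potential aims to copy ωB97M-V in def2-TZVPD. And what becomes of the oxygen tether as boron lets go of its aryl group? At the start Pd5-O3 is 2.15 Å, at the transition state 2.19 Å. At the start B1-O3 is 1.55 Å, at the transition state 1.46 Å, at the end 1.39 Å.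

Now we ask how much energy the climb takes. Energies are gas-phase electronic energy, measured from the starting form, save where noted. We read a 10.8 kcal/mol barrier in electronic energy for this transfer. A single starting conformer lies behind the barrier. Beside it we write 10.3 kcal/mol as the free energy of activation at 298 K (Grimme's treatment of low modes). Where does the step finish? The end lies at 0.1 kcal/mol in electronic energy against the start, which counts as level. In free energy at 298 K the end lies at -0.7 kcal/mol against the start. Only this step of the coupling was computed, starting from the bound boronate.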